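Which bonds are made and broken in `COC(=O)c1ccc([S@:9]([CH2:4][CH3:7])=[O:5])cc1>>[CH2:7]=[CH2:4].COC(=O)c1ccc([S:9][OH:5])cc1`, and where does the shift of its barrier stand in its class? The bond to be made is H7-O5, and the bonds to be broken are H7-C7 and C4-S9. The step drawn here, read from left to right, is a sulfoxide syn elimination. The reactant is an aryl ethyl sulfoxide: S9 carries O5, the methylene carbon C4 of the ethyl group and a benzene ring, and it is drawn as a stereocentre. C7 is the methyl carbon of that ethyl group, bonded to C4, and H7 is one of its three hydrogens. The ring bears a methyl ester para to S9. H7 passes from C7 to O5, and C4 leaves S9. C7-C4 rises to a double bond in ethene, one of the two products. The other product is a sulfenic acid, in which O5 carries the former H7. Its S9 has two neighbours, the ring carbon and O5, and the oxygen is joined to it by a drawn single bond, where the reactant has a drawn double bond.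

The zero of every barrier is the reactant at its lowest located minimum; nothing was optimised in a solvent model: the gas-phase geometries are kept, and the energy in such a model is computed on them as they are; one level serves throughout, B3LYP-D3(BJ)/def2-SVP, and the energies are electronic. This step's barrier is 23.2 kcal/mol in the gas phase and 25.8 kcal/mol in a conductor-like polarizable continuum model of acetonitrile, a shift of +2.6 kcal/mol with the change of medium. Across the 106 steps counted in this class, eight of ten shifts lie from +0.8 kcal/mol to +3.0 kcal/mol, around a median of +2.0 kcal/mol; this step, itself counted, lies within that span. When a further step of the class is taken up, the class's rule gives that step's barrier in the conductor-like model of acetonitrile as the one in the gas phase plus 2.0 kcal/mol, plus or minus 1.2 kcal/mol (so far does the span reach from its median); the margin tells how well the one medium's barrier can stand in for the other's, nothing on the continuum model's accuracy; the margin of this class is larger than half of its median shift (1.2 kcal/mol against 2.0 kcal/mol): in eight of ten counted steps the barrier shifts the same way, by +0.8 kcal/mol at one end and +3.0 kcal/mol at the other. Carried out on this step, the rule gives 23.2 kcal/mol plus 2.0 kcal/mol, that is 25.2 kcal/mol; the calculation in the conductor-like model of acetonitrile gives 25.8 kcal/mol, so that 0.6 kcal/mol lies between the two, inside the margin; the barrier in the gas phase, left as it is, lies 2.6 kcal/mol from the value computed in the conductor-like model of acetonitrile. With the geometries unchanged, a better level, ωB97M-V/def2-TZVP, gives this step a gas-phase barrier of 35.4 kcal/mol.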